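Start with what is drawn. In `Cl[B:5](Cl)[CH2:3]/[CH:9]=[CH:1]/c1cccnc1` the dichloroboryl group stands on C3, C9 is the middle carbon of the allyl chain, and the 3-pyridyl ring stands on C1. In `C[Si](C)(C)/[CH:1]=[CH:9]/[CH2:3][B:5](Cl)Cl` the chain is the same and C1 carries a trimethylsilyl group. Written out for the 3-pyridyl case, the step is `Cl[B:5](Cl)[CH2:3]/[CH:9]=[CH:1]/c1cccnc1>>Cl[B:5](Cl)[C@H:1](c1cccnc1)[CH:9]=[CH2:3]`. Boron walks from one end of the chain to the other: B5-C1 forms and B5-C3 breaks, while C3-C9 rises to a double bond and C9-C1 drops to a single bond. Note to self: the group that varies sits directly on a reacting atom, on C1, the carbon that gains the bond to boron.

The forecaster reasoned that the ring would share its pi system with C9-C1 in the reactant and that a tetrahedral C1 would end that sharing. It expected the transition state to carry much of that penalty. It thought the trimethylsilyl group would conjugate only weakly with the double bond and that less would be given up at C1. It also expected silicon to stabilize negative charge on the neighbouring carbon at the transition state. The forecaster judged that the three methyls on silicon would cost less than the lost conjugation. The forecaster concluded that the trimethylsilyl member would have the lower barrier and named a figure for the gap.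

Unless something else is named, an energy here is an electronic energy at ωB97M-V/def2-TZVP on geometries from B3LYP-D3(BJ)/def2-SVP in the gas phase and a barrier is counted from the reactant at its lowest located minimum. The blind forecast that the trimethylsilyl member would have the lower barrier holds: the barrier in electronic energy above the reactant at its lowest located minimum at ωB97M-V/def2-TZVP//B3LYP-D3(BJ)/def2-SVP in the gas phase for the 3-pyridyl member, 22.6 kcal/mol, is higher than that for the trimethylsilyl member, 19.0 kcal/mol. On the size of the gap, the blind forecast of 3.0 kcal/mol for the gap by which the trimethylsilyl member would lie below the other, both barriers taken in electronic energy above the reactant at its lowest located minimum at ωB97M-V/def2-TZVP//B3LYP-D3(BJ)/def2-SVP in the gas phase, came out 0.6 kcal/mol too small, which counts as a hit. In the calculation, the barrier in electronic energy above the reactant at its lowest located minimum at ωB97M-V/def2-TZVP//B3LYP-D3(BJ)/def2-SVP in the gas phase of the 3-pyridyl member lies 3.6 kcal/mol above that of the trimethylsilyl member.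

Now the two saddle points, bond by bond. Here bond orders are Wiberg bond orders in the IAO basis, at B3LYP-D3(BJ)/def2-SVP. For the overall position on the path, the transition state is central in both members. What does a group on C1 do to the bond that reaches C1? That makes B5-C1 the bond to look at next. The share of its change in bond order that B5-C1 has made at the transition state of the trimethylsilyl member, 58%, is smaller than that at the transition state of the 3-pyridyl member, 66%. Then the other end of the chain, where boron is leaving C3: the share of its change in bond order that B5-C3 has made at the transition state of the trimethylsilyl member, 43%, is smaller than that at the transition state of the 3-pyridyl member, 49%. How do the two bonds stand against each other inside each member? B5-C1 is further along than B5-C3 at the transition state of the trimethylsilyl member, and at the transition state of the 3-pyridyl member, B5-C3 is less advanced than B5-C1. For the pair of bonds, the mean share of their change in bond order that the two forming and breaking bonds have made at the transition state of the trimethylsilyl member, 50%, is smaller than that at the transition state of the 3-pyridyl member, 57%. On how evenly the two bonds change, the synchronicity at the transition state of the trimethylsilyl member, 0.85, and that at the transition state of the 3-pyridyl member, 0.85, are about the same.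

Where does each member end up once boron has arrived on C1? For the products, the reaction energy in electronic energy between the reactant and the product, each at its lowest located minimum at ωB97M-V/def2-TZVP//B3LYP-D3(BJ)/def2-SVP in the gas phase for the trimethylsilyl member, -4.9 kcal/mol, is lower than that for the 3-pyridyl member, 4.6 kcal/mol. Each member also has a barrier at the level of its geometry, where the barrier in electronic energy above the reactant at its lowest located minimum at B3LYP-D3(BJ)/def2-SVP in the gas phase for the trimethylsilyl member, 21.2 kcal/mol, is lower than that for the 3-pyridyl member, 26.1 kcal/mol.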